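`C=C[N+:6](O)([O-:4])[CH3:1]`

Look at three atoms, C1, O4 and N6: at the saddle point of this step they form a ring of three, and the reaction as drawn is `C=C[N+:6](O)([O-:4])[CH3:1]>>C=C[N:6](O)[O:4][CH3:1]`. This step is classed by the bonds that change in it: a carbon-oxygen bond forms and a carbon-nitrogen bond breaks; the other members are steps that start from one molecule, taken from a public data set and computed anew, that share this pattern. Of a structure only the changing bonds, and which of them have an atom in common, decide on membership; 10 non-hydrogen atoms is the largest member's size.

What do you have on the left? You have one molecule built round N6, which carries a formal positive charge and four groups: a vinyl group, a hydroxyl group, the methyl carbon C1 and the oxygen O4. O4 is bonded to N6 alone and carries a formal negative charge. The two charges sit on neighbouring atoms, and the molecule as a whole is neutral. Keep O4 apart from the hydroxyl oxygen, the second oxygen on N6, which bears a hydrogen. C1 bears three hydrogens, and its one bond to a heavy atom is the bond to N6. The vinyl group has a carbon-carbon double bond, and one of its two carbons is the link to N6.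

Which bonds change? C1-O4 forms, and C1-N6 breaks. What is new on the right? O4 now bears C1 and forms a methoxy group on N6, with no formal charge. N6 bears three groups and has no formal charge either.

In this class one molecule passes through the saddle point; level, geometries and harmonic frequencies: B3LYP-D3(BJ)/def2-SVP, gas phase; both barriers count from the minimum at the reactant end of the path. The zero-point energy is the vibrational energy left at absolute zero; the saddle point's share less the starting point's is added to the electronic barrier. With zero-point energy the barrier of this step reads 61.5 kcal/mol, in electronic energy 63.6 kcal/mol: they differ by the correction, -2.1 kcal/mol. Among 137 steps of this class the correction runs from -2.7 kcal/mol to -0.9 kcal/mol in four cases of five, with -2.1 kcal/mol as its median; the step told here lies inside that range. For a further step of the class: its electronic barrier less 2.1 kcal/mol, margin 1.2 kcal/mol: enough in at least four of five counted steps. Here: 63.6 kcal/mol less 2.1 kcal/mol leaves 61.5 kcal/mol, against 61.5 kcal/mol computed: 0.0 kcal/mol apart, inside the margin.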